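`CNC(=O)[C@H]1C[C@@H:1]2[CH:5]=[CH:6][C@H:3]1[N:8]=[N:9]2`

Take C1-N9 and N8-C3 in the reaction `CNC(=O)[C@H]1C[C@@H:1]2[CH:5]=[CH:6][C@H:3]1[N:8]=[N:9]2>>CNC(=O)[C@H]1C[CH:1]=[CH:5][CH:6]=[CH:3]1.[N:9]#[N:8]`: both have to break, and no pair of atoms that is unbonded in the reactant has to be joined. What do you see in the drawing? A six-membered carbon ring carries the methylamide group on the carbon next to C3, and the two nitrogens bridge C1 and C3. On the right of the arrow, C1-C5 rises to a double bond, C3-C6 rises to a double bond, and C6-C5 drops to a single bond. N9-N8, double on the left, ends as the triple bond of dinitrogen.

As drawn, from left to right, this step is a retro-Diels-Alder loss of dinitrogen from the bridged adduct of an azine and an alkene or allene.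

How high is the barrier of this one saddle point, and how far does its number differ from level to level? What about the reaction energy? You have the saddle point and the minima on both sides optimised at B3LYP-D3(BJ)/def2-SVP, and every other level here is a single point on those structures. Energies are given in electronic energy at B3LYP-D3(BJ)/def2-SVP in the gas phase and a barrier is counted from the reactant at its lowest located minimum, unless something else is named.

The calculation gives the step an 8.0 kcal/mol barrier above the reactant at its lowest located minimum, in electronic energy at B3LYP-D3(BJ)/def2-SVP in the gas phase. What happens with another basis set? This one gives the step a 7.5 kcal/mol barrier above the reactant at its lowest located minimum, in electronic energy at B3LYP-D3(BJ)/6-31G(d)//B3LYP-D3(BJ)/def2-SVP in the gas phase. Swap the basis set once again, and the step has a 6.5 kcal/mol barrier above the reactant at its lowest located minimum, in electronic energy at B3LYP-D3(BJ)/def2-TZVP//B3LYP-D3(BJ)/def2-SVP in the gas phase. Now take the other functional, on the basis set of the geometry: there the step has a 13.1 kcal/mol barrier above the reactant at its lowest located minimum, in electronic energy at ωB97X-D/def2-SVP//B3LYP-D3(BJ)/def2-SVP in the gas phase.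

How far apart do the two sides of the arrow lie? For the geometry's own level, you find a reaction energy that comes to -34.9 kcal/mol between the separate, relaxed molecules of the two sides, in electronic energy at B3LYP-D3(BJ)/def2-SVP in the gas phase. The next basis set brings a reaction energy that comes to -33.3 kcal/mol between the separate, relaxed molecules of the two sides, in electronic energy at B3LYP-D3(BJ)/6-31G(d)//B3LYP-D3(BJ)/def2-SVP in the gas phase. The one after it brings a reaction energy that comes to -41.2 kcal/mol between the separate, relaxed molecules of the two sides, in electronic energy at B3LYP-D3(BJ)/def2-TZVP//B3LYP-D3(BJ)/def2-SVP in the gas phase. The other functional brings a reaction energy that comes to -33.0 kcal/mol between the separate, relaxed molecules of the two sides, in electronic energy at ωB97X-D/def2-SVP//B3LYP-D3(BJ)/def2-SVP in the gas phase.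

Now set each barrier beside the reference, in the order you just met them. With B3LYP-D3(BJ)/def2-SVP as the reference, B3LYP-D3(BJ)/6-31G(d)//B3LYP-D3(BJ)/def2-SVP moves the barrier, counted from the reactant at its lowest located minimum, by no more than 0.5 kcal/mol, in electronic energy in the gas phase: the two values count as about the same. Take the next basis set: with B3LYP-D3(BJ)/def2-SVP as the reference, B3LYP-D3(BJ)/def2-TZVP//B3LYP-D3(BJ)/def2-SVP gives a barrier, counted from the reactant at its lowest located minimum, that is 1.5 kcal/mol lower, in electronic energy in the gas phase. And the other functional? With B3LYP-D3(BJ)/def2-SVP as the reference, ωB97X-D/def2-SVP//B3LYP-D3(BJ)/def2-SVP gives a barrier, counted from the reactant at its lowest located minimum, that is 5.1 kcal/mol higher, in electronic energy in the gas phase.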